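`CCC[C:4](CCC)=[C:8]=O.[CH:6]#[CH:5]`

Which bonds change when this ketene meets acetylene, and what does the barrier of the step come to in two kinds of calculation?

Start from the bonds that have to be made, C4-C5 and C8-C6, in the reaction as drawn: `CCC[C:4](CCC)=[C:8]=O.[CH:6]#[CH:5]>>CCC[C:4]1(CCC)[C:8](=O)[CH:6]=[CH:5]1`. The step drawn here, read from left to right, is a [2+2] cycloaddition of a ketene with an alkyne to a cyclobutenone.

The ketene partner is `CCC[C:4](=[C:8]=O)CCC`. Its cumulated double bonds run from C4 through C8 to the oxygen, so C8 carries two double bonds and no hydrogen. C4 carries the double bond to C8 and two propyl groups, and it has no hydrogen either. Each propyl group is an unbranched chain of three carbons, joined to C4 through a methylene end. The other partner, `[CH:6]#[CH:5]`, is acetylene: C6 and C5 are joined by a triple bond, and each of them bears one hydrogen and nothing else. Swapping C5 and C6 gives the same molecule, so the alkyne offers one way of joining the ketene.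

No bond breaks in this step. C4-C8 drops to a single bond, and C6-C5 drops to a double bond. The carbon-oxygen double bond on C8 stands as drawn on each side, and so do the propyl groups and the two hydrogens.

What is new in `CCC[C:4]1(CCC)[CH:5]=[CH:6][C:8]1=O` is a four-membered ring of carbon atoms, closed by the two new bonds. C4 now bears four carbons: its two propyl groups, C8 and C5. C8 is the ring's carbonyl carbon, and the ring's double bond lies between C6 and C5.

The geometries come from B3LYP-D3(BJ)/def2-SVP; the barriers, electronic energies in the gas phase, count from the separated molecules. This step's barrier reads 29.8 kcal/mol at B3LYP/def2-SVP and 25.9 kcal/mol at B3LYP-D3(BJ)/def2-SVP, a move by -3.9 kcal/mol. The 33 steps of its class computed alike show -6.1 kcal/mol in the median for that change, eight of ten between -8.1 kcal/mol and -4.7 kcal/mol: this step lies over the upper end of that span. A next step of this class computed alike: its barrier at B3LYP/def2-SVP plus the class's median, give or take 2.0 kcal/mol, is what to expect at B3LYP-D3(BJ)/def2-SVP: it held in eight of ten or more of these steps. On this step itself 29.8 kcal/mol with the median added gives 23.7 kcal/mol, 2.2 kcal/mol from the 25.9 kcal/mol at B3LYP-D3(BJ)/def2-SVP: outside that allowance; without the median added the miss is 3.9 kcal/mol; this step is itself among the 33 steps counted.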